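`C[Si](C)(C)[N:9]=[N+:5]=[N-:8].N#CC[CH:1]=[CH2:6]>>C[Si](C)(C)[N:9]1[N:5]=[N:8][CH2:6][C@@H:1]1CC#N`

`Fc1ccc([N:9]=[N+:5]=[N-:8])cc1.N#CC[CH:1]=[CH2:6]>>N#CC[C@H:1]1[N:9](c2ccc(F)cc2)[N:5]=[N:8][CH2:6]1`

Each of the two reactions drawn here, read from left to right, is a 1,3-dipolar cycloaddition of an azide to an alkene.

The trimethylsilyl member and the 4-fluorophenyl member start from one and the same alkene. It has a methylene end, C6, double-bonded to C1, and C1 carries a cyanomethyl group. The cyano group is drawn untouched from start to finish. The other partner in each case is an organic azide, a straight chain of three nitrogens: N9 carries the substituent, N5 in the middle bears a formal plus charge, and N8 at the end bears a formal minus charge.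

The bonds change in the same way in both members. Two bonds form: N9-C1 and N8-C6. C1-C6 drops to a single bond, and N9-N5 drops to a single bond. N5-N8 is drawn double in the azide and double in the product. Nothing leaves either molecule.

The one change from member to member is the group on N9. In the trimethylsilyl member, N9 is bonded to the silicon of a trimethylsilyl group. In the 4-fluorophenyl member, N9 is bonded to a carbon of a benzene ring, with fluorine on the ring carbon opposite. The changed group therefore sits directly on a reacting atom, one that gains a bond.

Each product is a five-membered ring of N9, N5, N8, C6 and C1. The varied group stays on N9, and the cyanomethyl group stays on the neighbouring C1.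

The numbers compared are electronic energies in the gas phase; the geometries come from B3LYP-D3(BJ)/def2-SVP for both levels; a gap is called only where it is larger than 1.0 kcal/mol; both members' barriers are counted from the separated molecules.

The barriers at M06-2X/def2-TZVP are 23.0 kcal/mol for the trimethylsilyl member and 20.4 kcal/mol for the 4-fluorophenyl member; the gap is 2.6 kcal/mol, and the lower barrier is the 4-fluorophenyl member's.

At ωB97M-V/def2-TZVP, the trimethylsilyl member has a barrier of 20.7 kcal/mol and the 4-fluorophenyl member one of 18.0 kcal/mol; the gap is 2.7 kcal/mol, and the lower barrier is the 4-fluorophenyl member's.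

Set against M06-2X/def2-TZVP, ωB97M-V/def2-TZVP moves the trimethylsilyl member's barrier by -2.3 kcal/mol and the 4-fluorophenyl member's by -2.4 kcal/mol; the gap between the two, counted as the 4-fluorophenyl member's barrier less the trimethylsilyl member's, changes from -2.6 kcal/mol to -2.7 kcal/mol, by 0.1 kcal/mol.

Taking the counted pairs of the class together, 648 pairs of 640 reactions, a single barrier moves by a median of 2.3 kcal/mol, the gap of a pair by a median of 0.2 kcal/mol, signs left aside; eight of ten gaps stay within 0.4 kcal/mol; the order that is called at M06-2X/def2-TZVP, in 374 pairs, stands at ωB97M-V/def2-TZVP in 353, is turned round in none and is too close to call in 21; this pair is one of those counted.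

As for a further pair of this class, the gap at M06-2X/def2-TZVP carries over to ωB97M-V/def2-TZVP as it is, within 0.4 kcal/mol in eight cases of ten; a single barrier is another matter: its median move, 2.3 kcal/mol, is at least twice the gap's, 0.2 kcal/mol; none of these numbers says how accurate either level is.

The gap of this pair moves by 0.1 kcal/mol, which lies within the 0.4 kcal/mol that covers eight cases of ten; the 4-fluorophenyl member has the lower barrier at M06-2X/def2-TZVP and at ωB97M-V/def2-TZVP alike: the order holds.

How often such an estimate holds was counted on some computed cases of the class; for further cases it may hold less often.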